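`[H]/N=[C:3](\N[C:1](C)=[O:9])[CH:5]=O`

Let us start with the bonds. Two bonds must form, C1-C3 and C5-O9, and one bond, C3-C5, breaks. The starting molecule is `[H]/N=[C:3](\N[C:1](C)=[O:9])[CH:5]=O`. You see in it that C3 carries the formyl carbon C5 and, through a nitrogen, the acetyl carbon C1 with its oxygen O9. The product is `[H]/N=[C:3]1\N[C@:1]1(C)[O:9][CH:5]=O`. Here C1, C3 and that nitrogen make a ring of three atoms, and the formyl group now hangs on O9. So the formyl group has moved from carbon to oxygen, and C1-O9 drops to a single bond. The whole step reads `[H]/N=[C:3](\N[C:1](C)=[O:9])[CH:5]=O>>[H]/N=[C:3]1\N[C@:1]1(C)[O:9][CH:5]=O`.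

What do the reacting atoms look like at the saddle point? C1, C3, C5 and O9 form a ring of four atoms there. The saddle point and the minima on both sides of it were optimised at B3LYP-D3(BJ)/def2-SVP, and every other level named below is a single point on those geometries.

Now the open questions. How high is the barrier for this step at the level of the geometries? What does each of the other levels give for it? And by how much does each differ from the starting level?

You need a convention for this: energies are given in electronic energy at B3LYP-D3(BJ)/def2-SVP in the gas phase, unless something else is named, and a barrier is counted from the minimum at the reactant end of the path.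

Take the barriers as a set: on the geometries optimised at B3LYP-D3(BJ)/def2-SVP, the saddle point's and those of the minima on both sides, the barrier in electronic energy above the minimum at the reactant end of the path in the gas phase comes to 92.4 kcal/mol at B3LYP-D3(BJ)/def2-SVP, 92.8 kcal/mol at B3LYP/def2-SVP, 89.3 kcal/mol at M06-2X/def2-TZVP and 90.4 kcal/mol at ωB97M-V/def2-TZVP.

Then the reaction energies, in the same order of levels. The step comes with a 34.0 kcal/mol reaction energy in electronic energy between the minima at the two ends of the path at B3LYP-D3(BJ)/def2-SVP in the gas phase. Next stands a 33.7 kcal/mol reaction energy in electronic energy between the minima at the two ends of the path at B3LYP/def2-SVP//B3LYP-D3(BJ)/def2-SVP in the gas phase. The third level yields a 29.5 kcal/mol reaction energy in electronic energy between the minima at the two ends of the path at M06-2X/def2-TZVP//B3LYP-D3(BJ)/def2-SVP in the gas phase. The fourth has a 31.9 kcal/mol reaction energy in electronic energy between the minima at the two ends of the path at ωB97M-V/def2-TZVP//B3LYP-D3(BJ)/def2-SVP in the gas phase.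

Now the shifts of the barrier, level by level. Going from B3LYP-D3(BJ)/def2-SVP to B3LYP/def2-SVP//B3LYP-D3(BJ)/def2-SVP, in electronic energy in the gas phase, moves the barrier, counted from the minimum at the reactant end of the path, by 0.5 kcal/mol, which counts as about the same. Going from B3LYP-D3(BJ)/def2-SVP to M06-2X/def2-TZVP//B3LYP-D3(BJ)/def2-SVP, in electronic energy in the gas phase, lowers the barrier, counted from the minimum at the reactant end of the path, by 3.1 kcal/mol. Going from B3LYP-D3(BJ)/def2-SVP to ωB97M-V/def2-TZVP//B3LYP-D3(BJ)/def2-SVP, in electronic energy in the gas phase, lowers the barrier, counted from the minimum at the reactant end of the path, by 2.0 kcal/mol.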